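The reactant end of the path holds two partners, and the step as drawn is `[CH:3]#[N+:2][NH-:7].C[C:8](CC#N)=[CH2:1]>>C[C@:8]1(CC#N)[NH:7][N:2]=[CH:3][CH2:1]1`. As drawn, from left to right, this step is a 1,3-dipolar cycloaddition of a nitrile imine to an alkene.

One partner, `[CH:3]#[N+:2][NH-:7]`, is a chain of three heavy atoms. C3 carries one hydrogen and is joined to N2 by a triple bond; N2 bears the positive formal charge, and N7, with one hydrogen, bears the negative one. The other partner, `C[C:8](CC#N)=[CH2:1]`, has a terminal methylene carbon, C1, joined by a double bond to C8. C8 also carries a methyl group and a cyanomethyl group, and the cyano group is drawn alike on both sides of the reaction.

In the drawn product, `C[C@:8]1(CC#N)[NH:7][N:2]=[CH:3][CH2:1]1`, the atoms C8, N7, N2, C3 and C1 make up a ring of five atoms. Two bonds form: C3-C1 joins the carbon end of the chain to the methylene carbon, and N7-C8 joins the nitrogen end to the substituted alkene carbon. C1-C8 drops to a single bond. C3-N2 is drawn as a triple bond in the reactant and as a double bond in the ring, and N2-N7 is drawn single on both sides. C8 is a stereocentre in the product, holding the methyl group, the cyanomethyl group, N7 and C1. The product carries no formal charge on any atom.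

The setting, unless another is named: electronic energy, B3LYP-D3(BJ)/def2-SVP, the gas phase, with a barrier measured from the complex of the two partners. By bond order is meant the Wiberg bond order in the IAO basis, by charge the IAO charge. The pairs of atoms to look at are C3 with C1 and N7 with C8. 2% of the way along the stretch of the path in which the bonds change, the electronic energy at B3LYP-D3(BJ)/def2-SVP in the gas phase lies 5.3 kcal/mol above the complex of the two partners; C3-C1 measures 2.69 Å (bond order 0.06), N7-C8 measures 2.73 Å (0.05).

Where does the transition state lie? The transition state comes at 32% of the stretch of the path in which the bonds change. How high does it stand above the complex? The calculation gives a barrier that comes to 9.8 kcal/mol in electronic energy above the complex of the two partners at B3LYP-D3(BJ)/def2-SVP in the gas phase. Beside it stands a barrier that comes to 12.1 kcal/mol in electronic energy above the complex of the two partners at ωB97M-V/def2-TZVP//B3LYP-D3(BJ)/def2-SVP in the gas phase. How far have the bond changes come at the transition state? Judged by how far the bond changes have come at the transition state, 24% on average (under 40% early, over 60% late), the transition state is early; the per cent of the stretch says where it lies on the way, which is another measure. The path has a single stage.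

On the product side of the transition state, the pairs to look at are again C3 with C1 and N7 with C8. 74% of the way along the stretch of the path in which the bonds change, the electronic energy at B3LYP-D3(BJ)/def2-SVP in the gas phase lies 20.5 kcal/mol below the complex of the two partners; C3-C1 measures 1.70 Å (bond order 0.89), N7-C8 measures 2.05 Å (0.67). The point at 74% of that stretch is not the path's end: its energy stands 37.9 kcal/mol above the minimum at the product end of the path. Overall the step has a reaction energy of -58.4 kcal/mol in electronic energy between the minima at the two ends of the path at B3LYP-D3(BJ)/def2-SVP in the gas phase.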